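For the step `O=[C:4]1CO[CH2:6][CH2:2]1>>O=[CH:4]CO[CH:6]=[CH2:2]`, what barrier do two kinds of calculation give, where does this step stand among steps of its class, and what is to be allowed for on a next step of that class? The carbons that react lie side by side: C4 is a carbonyl carbon, C2 is a methylene carbon bonded to C4, and C6 is a methylene carbon bonded to C2 and to the ether oxygen. H6 is one of the two hydrogens on C6. Sorted by what happens to the bonds, this step stands with steps that start from one molecule, from two public data sets, recomputed alike, in which likewise a carbon-hydrogen bond forms, a carbon-carbon bond breaks, a carbon-hydrogen bond breaks and a carbon-carbon single bond becomes a double bond. In the steps of one class the same bonds change and the same ones share an atom; the members have at most 10 non-hydrogen atoms. The reactant `O=[C:4]1[CH2:2][CH2:6]OC1` is a five-membered ring of four carbons and one oxygen, a ketone and a cyclic ether in one, and the product `[CH2:2]=[CH:6]OC[CH:4]=O` is an open chain. Hydrogen H6 passes from C6 to C4: C6-H6 breaks and C4-H6 forms. C4-C2 breaks, and this opens the ring. C2-C6 rises to a double bond. C2, C4, C6 and H6 form a ring of four atoms at the saddle point. New in the product are an aldehyde group, in which C4 bears the former H6, and a vinyl ether end, in which C6 bears one hydrogen and C2 is a terminal methylene. Electronic energies in the gas phase, barriers from the minimum at the reactant end of the path; both levels on geometries from B3LYP-D3(BJ)/def2-SVP. This step's barrier reads 77.4 kcal/mol at B3LYP-D3(BJ)/def2-SVP and 81.7 kcal/mol at ωB97M-V/def2-TZVP, a move by +4.3 kcal/mol. For that change the class's median is +2.7 kcal/mol over 309 steps computed alike; eight of ten lie between +0.1 kcal/mol and +5.4 kcal/mol; this step lies inside that span. For a next step computed alike expect the barrier at ωB97M-V/def2-TZVP within 2.7 kcal/mol of its barrier at B3LYP-D3(BJ)/def2-SVP plus the class's median: it held in eight of ten or more of these steps. With nothing added this step's barriers at B3LYP-D3(BJ)/def2-SVP and at ωB97M-V/def2-TZVP lie 4.3 kcal/mol apart; the class's median added gives a sum of 80.1 kcal/mol, 1.6 kcal/mol away: within the allowance. The 309 steps counted include this step.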